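Let us put the step on the board and look at it together: `[H]/N=[C:6](/[C:3]#[CH:1])[N:4](C)C>>C[N:4](C)[CH:1]=[C:3]=[C:6]=N`. The forecaster thought of this as a shift of the dimethylamino group along a three-carbon chain.

We can read the rest off the drawing. We have three carbons in a row, C1, C3 and C6, with N4 at one end of the row on the left of the arrow and at the other end on the right. On the left, N4 carries two methyl groups and is bonded to C6, which also bears the imine nitrogen and the alkyne carbon C3. C1 is the terminal alkyne carbon, with its one hydrogen. On the right, N4 is bonded to C1, and the row of carbons has become a run of cumulated double bonds ending at the imine nitrogen. So N4-C1 forms and N4-C6 breaks, which means one bond made and one lost, both at the same nitrogen. Along the chain, C6-C3 rises to a double bond and C3-C1 drops to a double bond. The two methyl groups stay on N4 throughout, and the imine nitrogen stays on C6.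

The forecaster pictured N4 bridging C6 and C1 over C3, in a ring of four atoms. The forecaster reasoned that N4 would keep its lone pair engaged and act as a nucleophile toward C1. It thought that conjugation with the imine should polarize the alkyne pi bond. It thought that the imine nitrogen would help by pushing electron density into the breaking bond. The forecaster argued that a four-centre ring should force poor overlap at both termini. It argued that a nitrogen unable to invert its bonding geometry easily would make the path harder still, but that premise is mistaken, since a dimethylamino nitrogen inverts readily. The forecaster reasoned from the energy balance of the step that the transition state should be central. The forecaster expected the two partial bonds to be of comparable length. It expected N4-C6 to be stretched and N4-C1 to be slightly longer, because C1 should only be beginning to bend toward the incoming nitrogen.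

Now we turn to the calculation, and we fix our convention before any energy goes on the board. Barriers are counted from the minimum at the reactant end of the path; unless something else is named they are given in electronic energy, in the gas phase, at M06-2X/def2-TZVP//B3LYP-D3(BJ)/def2-SVP. We can take the questions one at a time: how high, how long, how far. How high is the climb over this ring of four atoms? The calculation gives a 62.3 kcal/mol barrier in electronic energy above the minimum at the reactant end of the path at M06-2X/def2-TZVP//B3LYP-D3(BJ)/def2-SVP in the gas phase. The blind forecast of 48.0 kcal/mol for the barrier in electronic energy above the minimum at the reactant end of the path at M06-2X/def2-TZVP//B3LYP-D3(BJ)/def2-SVP in the gas phase came out 14.3 kcal/mol too low. Next to that climb we write a 0.1 kcal/mol reaction energy in electronic energy between the minima at the two ends of the path at M06-2X/def2-TZVP//B3LYP-D3(BJ)/def2-SVP in the gas phase.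

Now the bond that breaks. The optimised structures have N4-C6 measuring 1.39 Å at the reactant end of the path, then N4-C6 measuring 1.56 Å at the transition state. The forecast of 1.95 Å for N4-C6 came out 0.39 Å too long.

We move across the ring to the bond that forms. On the board we set N4-C1 measuring 1.36 Å at the product end of the path next to N4-C1 measuring 1.90 Å at the transition state. The forecast of 2.05 Å for N4-C1 came out 0.15 Å too long, which counts as a hit.

A second yardstick comes next. Charges are IAO charges and bond orders are Wiberg bond orders in the IAO basis, at B3LYP-D3(BJ)/def2-SVP. The two bonds on the nitrogen stand at N4-C1 with a bond order of 0.48 at the transition state and N4-C6 with a bond order of 0.84. Along the carbon chain we write C3-C1 with a bond order of 2.15 and C6-C3 with a bond order of 1.06.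

The charges go on the board in pairs, each atom at both places. For C1 we have a charge of -0.20 e on C1 at the reactant end of the path and a charge of -0.08 e on C1 at the transition state. For N4 the pair is a charge of -0.18 e on N4 at the reactant end of the path and a charge of -0.15 e on N4 at the transition state. For C6 we note a charge of 0.23 e on C6 at the reactant end of the path and a charge of 0.27 e on C6 at the transition state.

Now we ask how far each of the two bonds on the nitrogen has come. N4-C1 has covered 37% of the way to its product bond order, and N4-C6 has covered 28% of the way to its product bond order. The two forming and breaking bonds have made 32% of their change in bond order on average.

That leaves the overall look of the step. The blind forecast that the transition state would be central does not hold: the transition state is early.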